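`[CH:9]#[N+:3][O-:1].COC[C:4](C(=O)OC)=[CH2:7]`

Take a pencil and draw a ring of five atoms: C9, N3, O1, C7, C4, and back to C9. Everything in this lecture happens in that ring. Three of its atoms come from one molecule, the chain C9, N3, O1, drawn with a positive charge on N3 and a negative charge on O1. The other two come from the double bond of `[CH2:7]=[C:4](COC)C(=O)OC`, where C7 is a methylene end and C4 carries the ester group and the methoxymethyl group.

Which bonds change? Two bonds form, C9-C4 and O1-C7, and they close the ring. In the same step the triple bond C9-N3 drops to a double bond, and C4-C7 drops to a single bond. You can see it all in the hydrogen member, written with labels on the reacting atoms: `[CH:9]#[N+:3][O-:1].COC[C:4](C(=O)OC)=[CH2:7]>>COC[C@:4]1(C(=O)OC)[CH:9]=[N:3][O:1][CH2:7]1`. Now count the formal charges on the product side. You will find none, and the ring you drew at the start now stands as a neutral five-membered ring, with O1 bonded to N3 and to C7.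

What differs from member to member? One position does: the group on C9. You have four molecules to compare, `[O-:1][N+:3]#[C:9]Br` for the bromo member, `[CH:9]#[N+:3][O-:1]` for the hydrogen member, `[O-:1][N+:3]#[C:9]Cl` for the chloro member and `C[C:9]#[N+:3][O-:1]` for the methyl member. The second molecule stays the same throughout. Notice where the varied group sits: directly on a reacting atom, the carbon that takes up the new bond to C4. At the transition state all four members have the same ring of five atoms, and the same two atoms, C4 and C7, accept the new bonds. Sort the members by the atom bonded to C9 and you get three groups. The bromo and chloro members put a halogen atom there, the methyl member puts a carbon there, and the hydrogen member puts a hydrogen there.

That leaves two questions for you. How high is each barrier? And which other quantity changes from member to member along with it?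

We need a convention for the energies, and here it is: what follows is electronic energy at ωB97M-V/def2-TZVP on geometries from B3LYP-D3(BJ)/def2-SVP in the gas phase wherever nothing else is named, with each barrier counted from the separated molecules. So how high are the barriers? The calculation arranges them like this, in rising order of the barrier in electronic energy above the separated molecules at ωB97M-V/def2-TZVP//B3LYP-D3(BJ)/def2-SVP in the gas phase: the chloro member, 8.9 kcal/mol, and the bromo member, 9.0 kcal/mol, about the same; the methyl member, 11.6 kcal/mol; the hydrogen member, 14.4 kcal/mol. Across the series that makes a range of 5.5 kcal/mol between the lowest and the highest value of the barrier in electronic energy above the separated molecules at ωB97M-V/def2-TZVP//B3LYP-D3(BJ)/def2-SVP in the gas phase in the series.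

Let us start with the energy of the whole reaction, from the two separate molecules to the ring. Here the computed values come, in rising order of the reaction energy in electronic energy between the separate, relaxed molecules of the two sides at ωB97M-V/def2-TZVP//B3LYP-D3(BJ)/def2-SVP in the gas phase: the chloro member, -57.4 kcal/mol; the bromo member, -54.6 kcal/mol; the hydrogen member, -46.3 kcal/mol, and the methyl member, -46.2 kcal/mol, about the same.

Does the reaction energy go along with the barrier here?

Among the four members, in every pair that differs in both, the lower barrier in electronic energy above the separated molecules at ωB97M-V/def2-TZVP//B3LYP-D3(BJ)/def2-SVP in the gas phase goes with the lower reaction energy between the separate, relaxed molecules of the two sides; in one further pair the barrier differs though the reaction energy does not.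

Now look at the optimised transition states and the carbon-carbon contact between the two molecules. Two of the members have C9-C4 at 2.31 Å at the transition state of the bromo member and C9-C4 at 2.23 Å at the transition state of the hydrogen member. The two remaining members have C9-C4 at 2.33 Å at the transition state of the chloro member and C9-C4 at 2.26 Å at the transition state of the methyl member.

And the bond lengths at the transition state?

Among the four members, in every pair that differs in both, the lower barrier in electronic energy above the separated molecules at ωB97M-V/def2-TZVP//B3LYP-D3(BJ)/def2-SVP in the gas phase goes with the longer C9-C4 distance at the transition state; in one further pair the barrier differs though that distance does not.

Next we turn to the electrons, and for these the bond orders are of Wiberg's kind, in the IAO basis and the charges are IAO charges, at B3LYP-D3(BJ)/def2-SVP. Look at C9, the atom that bears the varied group, where the calculation has this, in rising order of the charge on C9 at the transition state: the hydrogen member, -0.13 e, and the bromo member, -0.12 e, about the same; the chloro member, -0.06 e; the methyl member, 0.09 e.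

Does the charge on C9 go along with the barrier here?

Among the four members, in two of the four pairs that differ in both, the lower barrier in electronic energy above the separated molecules at ωB97M-V/def2-TZVP//B3LYP-D3(BJ)/def2-SVP in the gas phase goes with the more negative charge on C9 at the transition state, in the other two with the more positive: the two do not go one way together; in one further pair the barrier differs though that charge does not.

O1, at the other end of the chain, comes next. For this atom, in rising order of the charge on O1 at the transition state: the methyl member, -0.32 e; the chloro member, -0.29 e, and the hydrogen member, -0.29 e, and the bromo member, -0.28 e, about the same.

Where on the path do the four saddle points stand? In the calculation, the transition state is early in all four members. How far have the new bonds come there? Take two members to begin with: on average the two forming bonds stand at 25% of their change in bond order at the transition state of the bromo member, and on average the two forming bonds stand at 29% of their change in bond order at the transition state of the hydrogen member. Then the other two: on average the two forming bonds stand at 24% of their change in bond order at the transition state of the chloro member, and on average the two forming bonds stand at 31% of their change in bond order at the transition state of the methyl member.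

One last question for you: do the two new bonds of the ring keep pace with each other? At the transition state of the hydrogen member, O1-C7 and C9-C4 are about equally far along, and O1-C7 and C9-C4 are about equally far along at the transition state of the bromo member. Likewise, at the transition state of the chloro member, O1-C7 and C9-C4 are about equally far along. You can put a single number on this evenness for each member. Two of the members have a synchronicity of 1.00 at the transition state of the hydrogen member and a synchronicity of 0.94 at the transition state of the bromo member. The remaining two have a synchronicity of 0.95 at the transition state of the chloro member and a synchronicity of 0.89 at the transition state of the methyl member.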